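`COC(=O)[C@@:5]12[C@@H](c3ncco3)C[C@@H:8]([CH:7]=[CH:9]1)[O:6][C:4]2=O`

What becomes of the bonds C5-C4 and C8-O6 in the step `COC(=O)[C@@:5]12[C@@H](c3ncco3)C[C@@H:8]([CH:7]=[CH:9]1)[O:6][C:4]2=O>>COC(=O)[C:5]1=[CH:9][CH:7]=[CH:8]C[C@@H]1c1ncco1.O=[C:4]=[O:6]`, and what barrier does the step have?

As drawn, from left to right, this step is a retro-Diels-Alder loss of carbon dioxide from the bicyclic adduct of a 2-pyrone and an alkene.

The bonds that have to be broken are C5-C4 and C8-O6, and the bonds that have to be made are double bonds between atoms already joined. The step links no two atoms that were apart in the reactant.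

The reactant `COC(=O)[C@@:5]12[C@@H](c3ncco3)C[C@@H:8]([CH:7]=[CH:9]1)[O:6][C:4]2=O` has C5 and C8 as its bridgeheads, joined by three bridges of two atoms each. The first bridge is the lactone: C4, which carries the carbonyl oxygen, sits on C5, and the ring oxygen O6 sits on C8. The second bridge is the alkene, with C9 on C5 and C7 on C8. The third bridge is saturated: a ring carbon on C5 bears one hydrogen and an oxazole ring, attached through the oxazole carbon between its nitrogen and oxygen, and a methylene carbon links that carbon to C8. Beyond its three ring bonds, C5 carries the methyl ester group. C8 carries one hydrogen.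

In the cyclohexadiene `COC(=O)[C:5]1=[CH:9][CH:7]=[CH:8]C[C@@H]1c1ncco1`, C5-C9 rises to a double bond, C7-C8 rises to a double bond, and C9-C7 drops to a single bond. C5 now bears the ester group on a ring double bond, and C8 has lost its oxygen. The departing fragment `O=[C:4]=[O:6]` takes C4 and O6, and O6-C4 rises to a double bond.

Electronic energies in the gas phase, barriers from the reactant at its lowest located minimum; both levels on geometries from B3LYP-D3(BJ)/def2-SVP. At M06-2X/def2-TZVP this step's barrier is 36.1 kcal/mol, at ωB97M-V/def2-TZVP 35.6 kcal/mol: a move by -0.5 kcal/mol. Of its class 244 steps are computed alike: for them that move has a median of -0.5 kcal/mol, and eight of ten lie between -0.7 kcal/mol and -0.2 kcal/mol: this step lies inside that span. Take the barrier at M06-2X/def2-TZVP of a next step computed alike and add the median of its class; the barrier at ωB97M-V/def2-TZVP should lie within 0.3 kcal/mol of that: the sum lay that near in eight of ten or more of the steps counted. This step's own barriers, 36.1 kcal/mol at M06-2X/def2-TZVP and 35.6 kcal/mol at ωB97M-V/def2-TZVP, differ by 0.5 kcal/mol; once the median is added the distance is 0.0 kcal/mol (the sum: 35.6 kcal/mol): within the allowance. This step is itself among the 244 steps counted.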